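`C/[CH:9]=[N+:4](/C)[O-:5].CC(C)(Br)[CH:8]=[O:2]`

A methyl group and a hydrogen sit on C9, a methyl group and O5 on N4, and a hydrogen and a carbon bearing bromine and two methyl groups on C8, in the reaction as drawn: `C/[CH:9]=[N+:4](/C)[O-:5].CC(C)(Br)[CH:8]=[O:2]>>CC(C)(Br)[C@@H:8]1[O:5][N:4](C)[C@H:9](C)[O:2]1`. The step drawn here, read from left to right, is a 1,3-dipolar cycloaddition of a nitrone to a carbonyl group. The nitrone on the left side carries separated formal charges, plus on N4 and minus on O5, and has a double bond between C9 and N4. The aldehyde beside it has its double bond between C8 and O2, and O2 is bonded to C8 alone. The right side holds one molecule, a five-membered ring that runs C8, O5, N4, C9, O2 and back to C8, with no formal charge on any atom. Every atom of the two molecules on the left reappears in it. Two bonds form: C9-O2 and O5-C8. The C9-N4 bond drops to a single bond, and the O2-C8 bond drops to a single bond. In the product, C9 is a stereocentre bonded to O2, N4, a methyl group and a hydrogen, and C8 is a stereocentre bonded to O2, O5, a hydrogen and the bromine-bearing carbon.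

All energies are electronic energies in the gas phase; by reaction energy is meant the difference between the separate, relaxed molecules of the two sides; the two levels differ in how the energy is computed, not in the structures: the geometries are those of B3LYP-D3(BJ)/def2-SVP. This step's reaction energy reads -18.7 kcal/mol at B3LYP-D3(BJ)/def2-SVP and -23.3 kcal/mol at ωB97M-V/def2-TZVP: a shift of -4.6 kcal/mol. Over 36 counted steps of this class, the median shift is -4.2 kcal/mol and eight of ten fall between -6.9 kcal/mol and -3.0 kcal/mol; among those counted, this step lies inside that span. For a further step in this class, the estimate of the reaction energy at ωB97M-V/def2-TZVP is the value at B3LYP-D3(BJ)/def2-SVP less 4.2 kcal/mol; 2.7 kcal/mol is the margin (how far that span reaches from its median); it is the shift's spread that the margin measures: how near either level comes to the true value is another matter. Applied to this step, the rule turns -18.7 kcal/mol into -22.9 kcal/mol (less 4.2 kcal/mol), against -23.3 kcal/mol at ωB97M-V/def2-TZVP; the two values lie 0.4 kcal/mol apart, inside the margin.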